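Let us look at what sits on the reacting atoms in `CS(=O)(=O)[N:8]=[N+:4]=[N-:9].c1ccc([C:6]#[CH:5])nc1>>CS(=O)(=O)[n:8]1[n:4][n:9][cH:5][c:6]1-c1ccccn1`: a methylsulfonyl group on N8, which is one end of the azide chain; N9 at the other end, carrying no substituent; and N4 between them. On the alkyne, a pyridine ring sits on C6, joined through the ring carbon next to the ring nitrogen, and a hydrogen sits on C5. Two bonds must form. N8-C6 joins the two atoms that carry substituents, and N9-C5 joins the open end of the azide to the carbon with the hydrogen. The drawn product has a five-membered ring of three nitrogens and two carbons, with the sulfonyl group and the pyridine ring on neighbouring ring atoms.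

As drawn, from left to right, this step is a 1,3-dipolar cycloaddition of an azide to an alkyne.

The saddle point and the minima on both sides are optimised at B3LYP-D3(BJ)/def2-SVP, and every other level here is a single point on those geometries. That leaves us with open questions. How high is the barrier at the geometry's own level? What does a change of basis set give for these structures? What does a change of functional on that basis set give? For the energies we need one convention: unless something else is named, an energy here is an electronic energy at B3LYP-D3(BJ)/def2-SVP in the gas phase and a barrier is counted from the separated molecules.

On the board, for this saddle point, we begin with a barrier that comes to 9.5 kcal/mol in electronic energy above the separated molecules at B3LYP-D3(BJ)/def2-SVP in the gas phase. With the basis set changed, we write beside it a barrier that comes to 14.4 kcal/mol in electronic energy above the separated molecules at B3LYP-D3(BJ)/def2-TZVP//B3LYP-D3(BJ)/def2-SVP in the gas phase. With a different functional on that basis set, the third entry is a barrier that comes to 19.5 kcal/mol in electronic energy above the separated molecules at ωB97X-D/def2-TZVP//B3LYP-D3(BJ)/def2-SVP in the gas phase.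

Now we turn to the two ends of the step, the separated molecules and the product. In the same order, the calculation has a -69.9 kcal/mol reaction energy in electronic energy between the separate, relaxed molecules of the two sides at B3LYP-D3(BJ)/def2-SVP in the gas phase. Under that entry we put a -59.4 kcal/mol reaction energy in electronic energy between the separate, relaxed molecules of the two sides at B3LYP-D3(BJ)/def2-TZVP//B3LYP-D3(BJ)/def2-SVP in the gas phase. The last line of this column holds a -65.0 kcal/mol reaction energy in electronic energy between the separate, relaxed molecules of the two sides at ωB97X-D/def2-TZVP//B3LYP-D3(BJ)/def2-SVP in the gas phase.

Back to the saddle point, and to the distance of each barrier from the geometry's own level. We take the change of basis set first: set against B3LYP-D3(BJ)/def2-SVP, B3LYP-D3(BJ)/def2-TZVP//B3LYP-D3(BJ)/def2-SVP raises the barrier, counted from the separated molecules, by 4.9 kcal/mol; both barriers are in electronic energy in the gas phase. Then comes the entry with the other functional: set against B3LYP-D3(BJ)/def2-SVP, ωB97X-D/def2-TZVP//B3LYP-D3(BJ)/def2-SVP raises the barrier, counted from the separated molecules, by 10.0 kcal/mol; both barriers are in electronic energy in the gas phase.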